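Read the drawing before anything else: `F[C:1](=[CH2:8])/[CH:3]=[CH:9]/COC/[CH:5]=[CH:2]/F>>F[C:1]1=[CH:3][C@H:9]2COC[C@H:5]2[C@H:2](F)[CH2:8]1`. A fluorine sits on C1, between the methylene end C8 and C3, and a second fluorine sits on C2. C9 and C5 each carry a methylene group, and those two groups are linked through one oxygen atom. The step drawn here, read from left to right, is an intramolecular Diels-Alder reaction.

What can a sceptic take from the structures alone? Only the changes in the bonds: C8-C2 forms, C9-C5 forms, C8-C1 drops to a single bond, C3-C9 drops to a single bond, C2-C5 drops to a single bond and C1-C3 rises to a double bond. The product as drawn has a six-membered carbon ring fused to a five-membered ring that holds the oxygen.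

Heights cannot be read from a drawing, and a height needs a level attached. The saddle point and the minima on both sides were optimised at B3LYP-D3(BJ)/def2-SVP in gas phase, and at the saddle point the ring fusion is cis. Every other level here is a single point on those structures. Two things have to be known. How high is the barrier at the level that found these structures? And what does each other level give for this same saddle point?

For the energies from here on, unless something else is named, an energy here is an electronic energy at B3LYP-D3(BJ)/def2-SVP in the gas phase and a barrier is counted from the reactant at its lowest located minimum. The step has a 25.8 kcal/mol barrier at B3LYP-D3(BJ)/def2-SVP in the gas phase, in electronic energy, above the reactant at its lowest located minimum. What does another basis set give under the same functional name? The calculation then returns a 24.9 kcal/mol barrier at B3LYP-D3(BJ)/6-31G(d)//B3LYP-D3(BJ)/def2-SVP in the gas phase, in electronic energy, above the reactant at its lowest located minimum. And with a different functional name? Here the step carries a 25.4 kcal/mol barrier at PBE0-D3(BJ)/def2-TZVP//B3LYP-D3(BJ)/def2-SVP in the gas phase, in electronic energy, above the reactant at its lowest located minimum. Two names remain to be checked. The first of them yields a 30.7 kcal/mol barrier at ωB97M-V/def2-TZVP//B3LYP-D3(BJ)/def2-SVP in the gas phase, in electronic energy, above the reactant at its lowest located minimum. The second yields a 29.3 kcal/mol barrier at ωB97X-D/def2-SVP//B3LYP-D3(BJ)/def2-SVP in the gas phase, in electronic energy, above the reactant at its lowest located minimum.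

The product side needs the same audit, in the same order. The opening entry is a -38.9 kcal/mol reaction energy at B3LYP-D3(BJ)/def2-SVP in the gas phase, in electronic energy, between the reactant and the product, each at its lowest located minimum. Next stands a -39.6 kcal/mol reaction energy at B3LYP-D3(BJ)/6-31G(d)//B3LYP-D3(BJ)/def2-SVP in the gas phase, in electronic energy, between the reactant and the product, each at its lowest located minimum. Then comes a -44.7 kcal/mol reaction energy at PBE0-D3(BJ)/def2-TZVP//B3LYP-D3(BJ)/def2-SVP in the gas phase, in electronic energy, between the reactant and the product, each at its lowest located minimum. After that comes a -42.6 kcal/mol reaction energy at ωB97M-V/def2-TZVP//B3LYP-D3(BJ)/def2-SVP in the gas phase, in electronic energy, between the reactant and the product, each at its lowest located minimum. The row closes with a -47.0 kcal/mol reaction energy at ωB97X-D/def2-SVP//B3LYP-D3(BJ)/def2-SVP in the gas phase, in electronic energy, between the reactant and the product, each at its lowest located minimum.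

How far does each barrier stand from the one at the level of the geometry? Taking the levels in the same order, going from B3LYP-D3(BJ)/def2-SVP to B3LYP-D3(BJ)/6-31G(d)//B3LYP-D3(BJ)/def2-SVP, in electronic energy in the gas phase, moves the barrier, counted from the reactant at its lowest located minimum, by 0.9 kcal/mol: the two values count as about the same. For the next name in the row, going from B3LYP-D3(BJ)/def2-SVP to PBE0-D3(BJ)/def2-TZVP//B3LYP-D3(BJ)/def2-SVP, in electronic energy in the gas phase, moves the barrier, counted from the reactant at its lowest located minimum, by 0.4 kcal/mol: the two values count as about the same. For the one after it, going from B3LYP-D3(BJ)/def2-SVP to ωB97M-V/def2-TZVP//B3LYP-D3(BJ)/def2-SVP, in electronic energy in the gas phase, raises the barrier, counted from the reactant at its lowest located minimum, by 4.9 kcal/mol. And for the remaining name, going from B3LYP-D3(BJ)/def2-SVP to ωB97X-D/def2-SVP//B3LYP-D3(BJ)/def2-SVP, in electronic energy in the gas phase, raises the barrier, counted from the reactant at its lowest located minimum, by 3.5 kcal/mol.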